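Which bonds change, and between which atoms, when `C[C:3]1=[C:1](c2ccco2)[CH2:4][CH:6]=[CH:10][CH2:7]1>>C[c:3]1[c:1](-c2ccco2)[cH:4][cH:6][cH:10][cH:7]1.[H][H]` runs from left to right? As drawn, from left to right, this step is a loss of dihydrogen from a cyclohexa-1,4-diene to an arene. The reactant carries two groups, and they stand on neighbouring ring carbons. C3 bears a methyl group, and C1 bears a furan ring, bonded through the furan carbon next to the furan oxygen. C3 and C1 are the two ends of one ring double bond, so neither of them has a hydrogen. Next to C1 stands C4, a methylene carbon, and one of its two hydrogens is H4. Next to C3 stands C7, also a methylene carbon, and one of its two hydrogens is H7. C6 and C10 each bear one hydrogen and are the two ends of the second ring double bond, with C6 joined to C4 and C10 joined to C7. C4 and C7 are thus separated by C6 and C10 on one side of the ring and by C1 and C3 on the other. No bond within the methyl group or the furan ring changes. Two bonds break and one forms: H4-C4 breaks at one methylene carbon, C7-H7 breaks at the other, and H4-H7 forms, which gives dihydrogen, `[H][H]`. Four ring bonds that are single in the diene each gain double-bond character: C4-C1, C4-C6, C3-C7 and C7-C10. C1-C3 and C10-C6, the two double bonds of the diene, are drawn as bonds of the arene ring on the right. What is new in the product `C[c:3]1[cH:7][cH:10][cH:6][cH:4][c:1]1-c1ccco1` is that six-membered arene ring, in which C4 and C7 now bear one hydrogen each, while C3 keeps the methyl group and C1 keeps the furan ring. In this class one molecule passes through the saddle point; level, geometries and harmonic frequencies: B3LYP-D3(BJ)/def2-SVP; an ideal gas, 298.15 K, 1 atm; barriers count from the reactant at its lowest located minimum. The Gibbs free energy of activation is the electronic barrier plus the changes in zero-point energy and thermal enthalpy, plus the entropy term, which is minus the temperature times the change in entropy. The barrier goes from 45.9 kcal/mol in electronic energy to 41.8 kcal/mol in free energy: by -4.1 kcal/mol. In the 74 reactions counted for this class the median correction is -4.0 kcal/mol, four in five from -4.3 kcal/mol to -3.5 kcal/mol; here it lies inside that range. Taking 4.0 kcal/mol off the electronic barrier of each of these reactions gave the one in free energy to within 0.5 kcal/mol in at least four cases in five: the margin to keep. Here: 41.9 kcal/mol with the median correction, 41.8 kcal/mol by the calculation: 0.1 kcal/mol apart, inside the margin.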